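Look at the ring before anything else. You have `NC1CON=N1`, written with labels as `N[CH:2]1[N:4]=[N:3][O:7][CH2:1]1`. It is a ring of five atoms as drawn: C1, C2, N4, N3 and O7. C2 bears an amino group and is bonded to N4. C1 is a plain methylene carbon and is bonded to O7. N4 and N3 share a double bond, and N3 is tied to O7.

What has to happen? The whole step is `N[CH:2]1[N:4]=[N:3][O:7][CH2:1]1>>N[CH:2]=[CH2:1].[N+:3](=[N-:4])=[O:7]`. C2-N4 breaks and C1-O7 breaks. C2-C1 rises to a double bond, and so does N3-O7. The ring splits into two fragments, `C=CN` and `[N-]=[N+]=O`.

Now suppose you had only these drawings. A forecaster in that position reasoned from the amino group on C2. It reasoned that a stretching C2-N4 would leave positive character on C2, that the lone pair of the amino group could spread it, and that N4 could take up the electron pair. To the forecaster the other bond had no such helper, because C1 carries only hydrogens. So the forecaster expected C2-N4 to change before C1-O7. It also expected the path to run in two stages over a single saddle point. The forecaster reasoned that the second bond should already be partly weakened at the saddle point, and it therefore expected a central transition state. For the barrier it guessed a value that it thought typical of ring fragmentations that expel a small stable molecule.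

Let us walk the path. Two conventions come before the numbers. For the energies, the level is B3LYP-D3(BJ)/def2-SVP in the gas phase and the energies are given in electronic energy, unless something else is named; a barrier is counted from the minimum at the reactant end of the path. For the bonds, bond orders are Wiberg bond orders in the IAO basis and charges are IAO charges.

Where do you look on the way up? Keep your eyes on the two ring bonds that are to break, and compare their lengths and bond orders for yourself. In the calculation, 49% into the stretch of the path in which the bonds change, the electronic energy at B3LYP-D3(BJ)/def2-SVP in the gas phase stands at 30.6 kcal/mol above the minimum at the reactant end of the path; C2-N4 is 2.02 Å long (bond order 0.45), C1-O7 is 1.96 Å long (0.44).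

Where is the top? On this scale the transition state lies at 53% of the stretch of the path in which the bonds change. On its position, the blind forecast that the transition state would be central holds: judged by how far the bond changes have come, the transition state is central.

How high is the top? The saddle point stands for a 30.8 kcal/mol barrier in electronic energy above the minimum at the reactant end of the path at B3LYP-D3(BJ)/def2-SVP in the gas phase. A single-point energy on the same geometries yields a 41.2 kcal/mol barrier in electronic energy above the minimum at the reactant end of the path at ωB97M-V/def2-TZVP//B3LYP-D3(BJ)/def2-SVP in the gas phase. Regarding the height, the blind forecast of 27.0 kcal/mol for the barrier in electronic energy above the minimum at the reactant end of the path at B3LYP-D3(BJ)/def2-SVP in the gas phase came out 3.8 kcal/mol too low.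

Which of the two bonds goes ahead of the other? The computed path says that C2-N4 reaches half of its change at 47% of the stretch of the path in which the bonds change, and that C1-O7 reaches half of its change at 47% of that stretch. As to the sequence, the blind forecast that C2-N4 would change before C1-O7 along the path stays open: the calculation does not settle it. The forecast that the path would run in two stages does not hold: the path runs in one stage.

What is left at the product end? Look once again at the same two distances, now between the two fragments. There, 99% into the stretch of the path in which the bonds change, the electronic energy at B3LYP-D3(BJ)/def2-SVP in the gas phase stands at 15.4 kcal/mol above the minimum at the reactant end of the path; C2-N4 is 2.48 Å long (bond order 0.05), C1-O7 is 2.46 Å long (0.05).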